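`[H]/[N:3]=[C:7](\C)[O:5][CH2:6][CH:2]=[O:9]`

Two bonds define this step: N3-O9 forms and O5-C6 breaks. The reactant `[H]/[N:3]=[C:7](\C)[O:5][CH2:6][CH:2]=[O:9]` carries an imine nitrogen N3 on C7, and C7 is joined through O5 to the methylene carbon C6, which in turn bears the aldehyde group made of C2 and O9. In the product `C[C:7]([NH:3][O:9][CH:2]=[CH2:6])=[O:5]` the chain is joined the other way round. N3 is bonded to O9, C7-O5 rises to a double bond, C7-N3 drops to a single bond, C6-C2 rises to a double bond, and C2-O9 drops to a single bond. The hydrogen on N3 stays where it is, and so does the methyl group on C7. At the saddle point the reacting atoms form a ring of six atoms: N3, C7, O5, C6, C2 and O9.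

The saddle point and the minima on both sides of it were optimised at B3LYP-D3(BJ)/def2-SVP in the gas phase; the other two levels considered are single points on those structures. What is open is a matter of numbers. How high is the barrier for exchanging a carbon-oxygen bond for a nitrogen-oxygen bond in this way? By how much does the answer differ when the energy is evaluated at another level? What is the energy of the product relative to the reactant?

On conventions, what follows is electronic energy at B3LYP-D3(BJ)/def2-SVP in the gas phase wherever nothing else is named, with each barrier counted from the minimum at the reactant end of the path.

The shifts are taken up before the barriers themselves, beginning with the level that shares the basis set of the geometry. For that level, in electronic energy in the gas phase, the change from B3LYP-D3(BJ)/def2-SVP to B3LYP/def2-SVP//B3LYP-D3(BJ)/def2-SVP raises the barrier, counted from the minimum at the reactant end of the path, by 1.3 kcal/mol. For the remaining level, in electronic energy in the gas phase, the change from B3LYP-D3(BJ)/def2-SVP to M06-2X/def2-TZVP//B3LYP-D3(BJ)/def2-SVP raises the barrier, counted from the minimum at the reactant end of the path, by 12.1 kcal/mol.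

As for the absolute values, with the saddle point and the minima on both sides kept as optimised at B3LYP-D3(BJ)/def2-SVP, the barrier in electronic energy above the minimum at the reactant end of the path in the gas phase comes to 65.2 kcal/mol at B3LYP-D3(BJ)/def2-SVP, 66.5 kcal/mol at B3LYP/def2-SVP and 77.3 kcal/mol at M06-2X/def2-TZVP.

The reaction energies are given in the same order of levels. The geometry's own level yields a reaction energy in electronic energy between the minima at the two ends of the path at B3LYP-D3(BJ)/def2-SVP in the gas phase that comes to 33.0 kcal/mol. The second level in the sequence has a reaction energy in electronic energy between the minima at the two ends of the path at B3LYP/def2-SVP//B3LYP-D3(BJ)/def2-SVP in the gas phase that comes to 32.1 kcal/mol. The last single point returns a reaction energy in electronic energy between the minima at the two ends of the path at M06-2X/def2-TZVP//B3LYP-D3(BJ)/def2-SVP in the gas phase that comes to 35.2 kcal/mol.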